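In `C[C:6](C)=[S+:3][O-:9]` two methyl groups sit on C6, and C6 is double-bonded to S3. S3 carries a positive formal charge and is bonded to O9, which carries a negative one and has no other neighbour. In `CC(=O)OCC[C:4]#[CH:1]` the triple bond joins C4 and C1. C1 is the terminal carbon and bears a single hydrogen. C4 bears a chain of two methylene groups that ends in the oxygen of an acetate ester.

Drawn in full, the reaction is `C[C:6](C)=[S+:3][O-:9].CC(=O)OCC[C:4]#[CH:1]>>CC(=O)OCC[C:4]1=[CH:1][C:6](C)(C)[S:3][O:9]1`. As drawn, from left to right, this step is a 1,3-dipolar cycloaddition of a sulfine (a thiocarbonyl oxide) to an alkyne.

Two bonds form, C6-C1 and O9-C4. C6-S3 drops to a single bond, and C1-C4 stands as a double bond on the right-hand side. The two methyl groups stay on C6, the hydrogen stays on C1 and the ester chain stays on C4. The product `CC(=O)OCC[C:4]1=[CH:1][C:6](C)(C)[S:3][O:9]1` holds a five-membered ring. S3 and O9 stay bonded to each other in that ring, with C6 on one side of the pair and C4 on the other.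

The path can now be followed from the reactant end. Energies are given in electronic energy at B3LYP-D3(BJ)/def2-SVP in the gas phase and a barrier is counted from the complex of the two partners, unless something else is named. The bond orders are of Wiberg's kind, in the IAO basis and the charges are IAO charges. Start with the two pairs of atoms that are to be joined, C6 with C1 and O9 with C4: the point at 26% of the stretch of the path in which the bonds change has an electronic energy at B3LYP-D3(BJ)/def2-SVP in the gas phase of 21.5 kcal/mol above the complex of the two partners, with 2.24 Å for C6-C1 (bond order 0.26), 2.37 Å for O9-C4 (0.17).

Where does the transition state lie? The transition state lies at 34% of the stretch of the path in which the bonds change.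

How high is it? The calculation finds a 22.4 kcal/mol barrier at B3LYP-D3(BJ)/def2-SVP in the gas phase, in electronic energy, above the complex of the two partners. Beside it stands a 29.7 kcal/mol barrier at ωB97M-V/def2-TZVP//B3LYP-D3(BJ)/def2-SVP in the gas phase, in electronic energy, above the complex of the two partners.

How far have the bond changes come there? Judged by how far the bond changes have come at the transition state, 30% on average (under 40% early, over 60% late), the transition state is early; the per cent of the stretch says where it lies on the way, which is another measure.

Do C6-C1 and O9-C4 change together or one after the other? Along the path C6-C1 changes before O9-C4. C6-C1 reaches half of its change at 42% of the stretch of the path in which the bonds change, and O9-C4 reaches half of its change at 58% of that stretch. Along the path the bonds change in one stage.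

Between C6 and O9 stands S3, and C4 and C1 complete the ring. Now look again at C6 and C1, and at O9 and C4, the atoms of the two new bonds: the point at 99% of the stretch of the path in which the bonds change has an electronic energy at B3LYP-D3(BJ)/def2-SVP in the gas phase of 37.0 kcal/mol below the complex of the two partners, with 1.56 Å for C6-C1 (bond order 0.97), 1.46 Å for O9-C4 (0.97). The point at 99% of that stretch is not the path's end: its energy stands 14.5 kcal/mol above the minimum at the product end of the path. The calculation gives a reaction energy of -51.5 kcal/mol at B3LYP-D3(BJ)/def2-SVP in the gas phase, in electronic energy, between the minima at the two ends of the path. Oxidised sulfur needs a larger basis than def2-SVP. With the geometries unchanged, a better level, ωB97M-V/def2-TZVP, gives this step a reaction energy of -43.4 kcal/mol.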